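Question: trace the reaction `CC(=O)[C:6]#[N+:1][O-:4].CS(=O)(=O)[C:3]#[N:7]>>CC(=O)[c:6]1[n:1][o:4][c:3](S(C)(=O)=O)[n:7]1` along its path from the two reactant molecules to the five-membered ring, and locate its transition state.

Answer: the ring in which the bonds change has five atoms, C6, N1, O4, C3 and N7. Three of them come from `CC(=O)[C:6]#[N+:1][O-:4]`, a chain of C6, N1 and O4 in which C6 carries the acetyl group, C6-N1 is drawn as a triple bond, N1 bears the positive formal charge and O4 the negative one. The other two come from `CS(=O)(=O)[C:3]#[N:7]`, in which C3 carries the methylsulfonyl group and is joined to N7 by a triple bond. C6 and O4 are the two ends of the three-atom chain, and C3 and N7 are the two atoms of the triple bond, so each new bond joins an end of the chain to one atom of that triple bond.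

The drawing of `CC(=O)[c:6]1[n:1][o:4][c:3](S(C)(=O)=O)[n:7]1` shows how the ring closes: C6 is bonded to N7, and O4 is bonded to C3. Two bonds form, C6-N7 and O4-C3, and no bond breaks as drawn. C6-N1 and N7-C3 are drawn as triple bonds on the left and stand as ring bonds on the right. In the ring, N1 lies between C6 and O4, C3 between O4 and N7, and N7 between C3 and C6. The acetyl group remains on C6 and the methylsulfonyl group on C3, and both formal charges are gone from the drawn ring.

The step drawn here, read from left to right, is a 1,3-dipolar cycloaddition of a nitrile oxide to a cyano group.

The account that comes now uses computed energies and bond orders. Here the level is B3LYP-D3(BJ)/def2-SVP in the gas phase, energies are told in electronic energy and a barrier is measured from the complex of the two partners, save where something else is named. By bond order is meant the Wiberg bond order in the IAO basis, by charge the IAO charge. The path runs in one stage.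

The atoms to watch are C6 and N7 on one side and O4 and C3 on the other: 3% of the way along the stretch of the path in which the bonds change, the electronic energy at B3LYP-D3(BJ)/def2-SVP in the gas phase lies 8.3 kcal/mol above the complex of the two partners; C6-N7 measures 2.39 Å (bond order 0.07), O4-C3 measures 2.53 Å (0.07).

Where does the transition state lie? The transition state is reached at 33% of the stretch of the path in which the bonds change.

How high does it stand? The calculation gives a barrier of 13.6 kcal/mol at B3LYP-D3(BJ)/def2-SVP in the gas phase, in electronic energy, above the complex of the two partners and, beside it, a barrier of 16.6 kcal/mol at ωB97M-V/def2-TZVP//B3LYP-D3(BJ)/def2-SVP in the gas phase, in electronic energy, above the complex of the two partners.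

Is this transition state early or late? Early or late is judged here by the bond orders: on average the two forming bonds have come 22% of their way at the transition state (early under 40%, late over 60%), which makes it early; the place on the way, in per cent of the stretch, is a second measure.

The bonds to look at next are again C6-N7 and O4-C3: 75% of the way along the stretch of the path in which the bonds change, the electronic energy at B3LYP-D3(BJ)/def2-SVP in the gas phase lies 12.6 kcal/mol below the complex of the two partners; C6-N7 measures 1.50 Å (bond order 1.01), O4-C3 measures 1.82 Å (0.67).

The path goes on beyond the point at 75% of that stretch: the energy there is still 33.4 kcal/mol above the minimum at the product end of the path.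

The step has a -46.0 kcal/mol reaction energy at B3LYP-D3(BJ)/def2-SVP in the gas phase, in electronic energy, between the minima at the two ends of the path.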